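In `CC(=O)OC[CH2:1][S:8][S@@:3](C)=[O:5]>>CC(=O)OC[CH:1]=[S:8].C[S:3][OH:5]`, what does it take to make H1-O5 and to break H1-C1 and S8-S3?

As drawn, from left to right, this step is a syn elimination of a thiosulfinate over five centres, giving a thiocarbonyl compound and a sulfenic acid.

Start with the one molecule on the left, `CC(=O)OC[CH2:1][S:8][S@@:3](C)=[O:5]`. A two-carbon chain carries an acetate ester group at one end and the sulfur S8 at the other, with S8 on the chain carbon C1. C1 bears two hydrogens, and H1 is one of them. S8 is joined to a second sulfur, S3, and S3 has a double bond to the oxygen O5. A methyl group sits on S3, and the drawing gives S3 a defined configuration.

The right side holds two molecules. One is the thiocarbonyl compound `CC(=O)OC[CH:1]=[S:8]`, in which C1 bears a single hydrogen and the ester-bearing carbon. The other is the sulfenic acid `C[S:3][OH:5]`, with the methyl group on S3 and the former H1 on O5. The configuration drawn at S3 on the left has no counterpart on this side.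

H1 passes from C1 to O5: H1-C1 breaks and H1-O5 forms. S8-S3 breaks as well, and the one molecule parts into two, S8 going with C1 and O5 with S3. C1-S8 rises to a double bond, and S3-O5 drops to a single bond. At the transition state the reacting atoms form a ring of five atoms: C1, H1, O5, S3 and S8.

Energies, geometries and harmonic frequencies alike come from B3LYP-D3(BJ)/def2-SVP, gas phase; the class is one in which one molecule becomes two; each reaction energy is the difference between the separate, relaxed molecules of the two sides: what the product side has, less what the reactant side has; free energies are for ideal gases at 298.15 K, each species at 1 atm. A correction of -15.4 kcal/mol leads from this step's reaction energy of 20.4 kcal/mol in electronic energy to 5.0 kcal/mol in free energy. One molecule ends as two, so vibration has turned into free motion: the entropy term alone comes to -13.1 kcal/mol; the rest of the correction, -2.3 kcal/mol, is zero-point energy and thermal enthalpy. Whatever the class, over 8,144 computed steps in which one molecule becomes two, the largest with 24 non-hydrogen atoms, around a median of -15.1 kcal/mol, four in five of the corrections lie from -17.1 kcal/mol to -13.3 kcal/mol; for a similar step of a class not counted here: take 15.1 kcal/mol off its electronic reaction energy; margin 2.0 kcal/mol. The margin is too narrow for some kinds of splitting, though, which take off about 18 kcal/mol. The 83 steps counted for this class have their median correction at -14.2 kcal/mol, and four in five of the corrections lie between -15.4 kcal/mol and -13.5 kcal/mol; this step's own correction lies at the lower end of that range. The reaction energy in free energy of a further step of this class is estimated by its electronic reaction energy less 14.2 kcal/mol, the margin being 1.2 kcal/mol (how far that range reaches from its median); the margins told here describe the correction's spread, not the reaction energy's accuracy. This step by the coarser rule: 5.3 kcal/mol, against 5.0 kcal/mol from the calculation, a gap of 0.3 kcal/mol, inside that rule's margin of 2.0 kcal/mol. Worked with the class's median, 20.4 kcal/mol less 14.2 kcal/mol comes to 6.2 kcal/mol, 1.2 kcal/mol from the computed 5.0 kcal/mol, inside the class's margin of 1.2 kcal/mol; of the two the rule by the count of molecules lands nearer.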